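In `FC(F)(F)[C:7]([CH+][C:1](C(F)(F)F)=[CH2:5])=[CH2:9]>>FC(F)(F)[C+:7]1C=[C:1](C(F)(F)F)[CH2:5][CH2:9]1`, the bond to make is C9-C5, and the double bonds to undo are C9-C7 and C1-C5.

As drawn, from left to right, this step is a 4 pi electrocyclic ring closure of a pentadienyl cation.

What is the reactant? It is an open chain of five carbons, running C9, C7, an unlabelled methine carbon, C1, C5, and it carries one positive charge. As drawn, that charge stands on the methine carbon at the centre of the chain. A double bond lies on each side of this carbon: one joins C7 to C9, the other joins C1 to C5.

What sits at the reacting atoms? C7 and C1 each bear a trifluoromethyl group, and each is bonded to the central methine carbon. C9 and C5 are the two methylene ends of the chain, with two hydrogens each and no other substituent. Read outward from the methine carbon, both halves of the chain have the same atoms in the same order.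

Which atoms have to meet? The two methylene ends do. In the reactant, three carbons lie between C9 and C5, and these two atoms share no bond.

What is new in the product? It has a five-membered ring, closed by C9-C5, and both former chain ends are now ring methylene carbons bonded to each other. A double bond joins C1 to the methine carbon, and C1 keeps its trifluoromethyl group. The positive charge is drawn on C7, which bears the other trifluoromethyl group.

Geometries from B3LYP-D3(BJ)/def2-SVP; on them electronic energies in the gas phase, barriers from the reactant at its lowest located minimum.

9.0 kcal/mol at M06-2X/def2-TZVP, 7.2 kcal/mol at ωB97M-V/def2-TZVP: this step's barrier moves by -1.8 kcal/mol between the two.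

That move has a median of -1.2 kcal/mol in its class (188 steps computed alike) and runs from -1.7 kcal/mol to -0.8 kcal/mol in eight of ten: this step lies under the lower end of that span.

What to allow for on a next step of this class computed alike: 0.5 kcal/mol around the barrier at M06-2X/def2-TZVP with the class's median added, as in eight of ten or more of these steps.

For this step the sum is 7.8 kcal/mol and the barrier at ωB97M-V/def2-TZVP 7.2 kcal/mol: 0.6 kcal/mol apart, outside the allowance; with nothing added the two barriers lie 1.8 kcal/mol apart; this step is itself among the 188 steps counted.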